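I look at the drawings before anything else. The hydrogen member is `C=C[N+:6](O)([O-:9])[CH3:5]`, and its product is `C=C[N:6](O)[O:9][CH3:5]`. N6 carries four groups: a vinyl group, a hydroxyl group, the oxide oxygen O9 and the carbon C5. N6 is drawn with a positive charge, O9 with a negative one. In the product both formal charges are gone.

I commit to the bond changes. C5-N6 breaks. C5-O9 forms. N6 and O9 are bonded on both sides, so the three reacting atoms make a ring of three at the saddle point.

Now the one change. The methyl member is `C=C[N+:6](O)([O-:9])[CH2:5]C`, giving `C=C[N:6](O)[O:9][CH2:5]C`. One hydrogen on C5 is replaced by a methyl group. I note where that is: directly on the atom that gives up one bond and takes on another. Everything on N6 and O9 is as it was.

What would one say without numbers? The forecaster pictured C5 as bridging N6 and O9 with part of its bonding lost. It reasoned that such a carbon would be short of electrons at the saddle point. A methyl group on C5 should feed electron density to it, and a hydrogen was expected to offer no such help. The forecaster thought that the added group would be a nuisance near the groups on N6, but it judged that the electronic help should outweigh this. The methyl member was therefore expected to need the smaller climb, by a clear margin.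

I need energies now, and the convention comes with them: energies are given in electronic energy at B3LYP-D3/TZVP in the gas phase, unless something else is named, and a barrier is counted from the reactant as the data set optimised it on its own. The energies are the RGD1 data set's own, at B3LYP-D3/TZVP; the set assigned each saddle point to its reaction with a trained classifier and reports no path followed from any of them at a DFT level; bond orders and charges are ours, at B3LYP-D3(BJ)/def2-SVP on the data set's geometries.

On the two barriers: the blind forecast that the methyl member would have the lower barrier holds: the barrier in electronic energy at B3LYP-D3/TZVP in the gas phase (above the reactant as the data set optimised it on its own) for the methyl member, 59.5 kcal/mol, is lower than that for the hydrogen member, 62.7 kcal/mol. The calculation gives the difference directly: the barrier in electronic energy at B3LYP-D3/TZVP in the gas phase (above the reactant as the data set optimised it on its own) of the methyl member lies 3.2 kcal/mol below that of the hydrogen member. On the size of that gap: the blind forecast of 3.0 kcal/mol for the gap by which the methyl member would lie below the other, both barriers taken in electronic energy at B3LYP-D3/TZVP in the gas phase (above the reactant as the data set optimised it on its own), came out 0.2 kcal/mol too small, which counts as a hit.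

Next I ask where each step comes out. The calculation finds that the reaction energy in electronic energy at B3LYP-D3/TZVP in the gas phase (between the molecules of the two sides, each as the data set optimised it on its own) for the hydrogen member, -5.0 kcal/mol, and that for the methyl member, -5.2 kcal/mol, are about the same.

Now the two saddle points, bond by bond. The methyl group stands on C5. I take the breaking bond and note that C5-N6 at the transition state of the methyl member, 1.93 Å, is longer than that bond at the transition state of the hydrogen member, 1.85 Å. Then the forming bond, where C5-O9 at the transition state of the hydrogen member, 1.93 Å, is shorter than that bond at the transition state of the methyl member, 2.01 Å.

Lengths are one measure. For the other I fix the meaning: bond orders are Wiberg bond orders in the IAO basis, at B3LYP-D3(BJ)/def2-SVP on the data set's geometries. In the hydrogen member, C5-N6 has made 52% of its change in bond order at the transition state of the hydrogen member, and C5-O9 has made 35% of its change in bond order. In the methyl member, C5-N6 has made 57% of its change in bond order at the transition state of the methyl member, and C5-O9 has made 30% of its change in bond order. For that member the calculation adds that C5-N6 is further along than C5-O9 at the transition state of the methyl member. On position, the transition state is central in both members.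

Which distance at the transition state goes with the barrier in this pair?

In this pair the lower barrier in electronic energy at B3LYP-D3/TZVP in the gas phase goes with the longer C5-O9 distance at the transition state.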